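`[CH:9]#[N+:7][NH-:5].C1CC([CH:1]=[CH2:2])C1`

Start with the ring of five atoms in which the bonds change, C9, N7, N5, C1 and C2, and read the step as drawn: `[CH:9]#[N+:7][NH-:5].C1CC([CH:1]=[CH2:2])C1>>C1CC([C@@H:1]2[NH:5][N:7]=[CH:9][CH2:2]2)C1`. As drawn, from left to right, this step is a 1,3-dipolar cycloaddition of a nitrile imine to an alkene. What do you have on the left? Two molecules. The first, `[CH:9]#[N+:7][NH-:5]`, is a chain of three atoms, C9, N7 and N5: C9 carries one hydrogen and a triple bond to N7, N7 carries a formal plus charge, and N5 carries one hydrogen and a formal minus charge. The second, `[CH2:2]=[CH:1]C1CCC1`, is an alkene with the double bond C1-C2: C2 is a methylene end, and C1 carries one hydrogen and a cyclobutyl group. And on the right? One molecule, `[CH:9]1=[N:7][NH:5][C@@H:1](C2CCC2)[CH2:2]1`, with no formal charges and a ring of five atoms. Which bonds are new? C9-C2 forms and N5-C1 forms. What of the multiple bonds? C2-C1 drops to a single bond, and C9-N7, triple on the left, is a double bond on the right. C1 is now a stereocentre, drawn with one defined configuration. Each reaction energy is the difference between the separate, relaxed molecules of the two sides: what the product side has, less what the reactant side has; the class is one in which two molecules become one; the level is B3LYP-D3(BJ)/def2-SVP in the gas phase, for geometries and harmonic frequencies too. For this step the calculation gives a reaction energy of -64.3 kcal/mol in electronic energy and of -58.0 kcal/mol with zero-point energy: its correction is +6.3 kcal/mol. The correction is a change in zero-point energy, the energy that every vibration keeps even at absolute zero: two molecules end as one, so free motion has turned into further vibrations, and the product side holds more zero-point energy. Across all classes, over 22,029 computed steps in which two molecules become one (none larger than 28 non-hydrogen atoms), the correction has a median of +4.5 kcal/mol, and four in five lie between +3.4 kcal/mol and +5.6 kcal/mol; so a step of no known class is estimated by its electronic reaction energy plus 4.5 kcal/mol, with 1.1 kcal/mol as the margin. That margin comes from the classes counted, most of them cycloadditions, and holds less often outside them. Within the class, over 324 counted steps, the correction has its median at +5.7 kcal/mol; +4.5 kcal/mol to +6.3 kcal/mol holds four of five; this step's own correction lies at the upper end of that range. On a further step of the class the estimate of the reaction energy with zero-point energy is its electronic reaction energy plus 5.7 kcal/mol, give or take 1.2 kcal/mol (how far that range reaches from its median); both margins are on the correction between the two kinds of energy, neither on the level's own error. For this step the count of molecules alone leads to -59.8 kcal/mol, the calculation to -58.0 kcal/mol: a gap of 1.8 kcal/mol, outside the count's margin of 1.1 kcal/mol. The class's rule, worked likewise: -64.3 kcal/mol plus 5.7 kcal/mol gives -58.6 kcal/mol, 0.6 kcal/mol from the computed -58.0 kcal/mol, inside the class's margin of 1.2 kcal/mol; here the class's rule comes nearer.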